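`COc1cccc([C:3](=[CH2:2])[CH2:7][Se@@:9](C)=[O:5])c1>>COc1cccc([C:3]([CH2:2][O:5][Se:9]C)=[CH2:7])c1`

`CC(C)(C)O[C:3](=[CH2:2])[CH2:7][Se@@:9](C)=[O:5]>>CC(C)(C)O[C:3]([CH2:2][O:5][Se:9]C)=[CH2:7]`

The pair shown is made of two reactions of a single class: each time, from left to right as drawn, a [2,3]-sigmatropic rearrangement of an allylic sulfoxide or selenoxide (the Mislow-Evans type).

One change separates the two structures: C3 carries a 3-methoxyphenyl group in the 3-methoxyphenyl member and a tert-butoxy group in the tert-butoxy member. Everything else in the drawing is shared, so one description does for both.

Left-hand side: C2 is a terminal methylene double-bonded to C3. C7 is a methylene on C3, and it holds the selenium Se9, which carries a methyl group and the oxygen O5. Right-hand side: a chain runs from C3 through C2 and O5 to Se9, and C7 is the terminal methylene.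

Bond changes: C2-O5 forms and C7-Se9 breaks. C3-C7 rises to a double bond, C2-C3 drops to a single bond, and Se9-O5 drops to a single bond.

Where the group sits: on C3 on both sides, so directly on an atom whose bonds change. Se9 is two bonds from C3 on the left-hand side and three on the right-hand side; for O5 it is three and two. In the 3-methoxyphenyl member a ring carbon bonds to C3, and the methoxy stands meta to that carbon, further off. In the tert-butoxy member the group's oxygen bonds to C3, and the tert-butyl carbon sits on that oxygen.

The structures of reactants and products were optimised once, in the gas phase, and both media use them; for both members the reaction energy is taken between the reactant and the product, each at its lowest located minimum, right-hand side less left-hand side; only the medium changes; the reaction energies stay electronic and at B3LYP-D3(BJ)/def2-SVP; which member has the lower, that is the more negative, reaction energy is said only for differences above 1.0 kcal/mol.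

In the gas phase the reaction energy of the 3-methoxyphenyl member is -14.7 kcal/mol and that of the tert-butoxy member -16.8 kcal/mol; the tert-butoxy member's reaction energy is the lower of the two, by 2.1 kcal/mol.

For the reaction energy in a conductor-like polarizable continuum model of toluene the calculation returns -13.4 kcal/mol for the 3-methoxyphenyl member and -14.4 kcal/mol for the tert-butoxy member, 1.0 kcal/mol from each other: no lower member is named.

Subtracting the 3-methoxyphenyl member's reaction energy from the tert-butoxy member's gives the energy of a formal exchange: the tert-butoxy member's reaction forwards, the 3-methoxyphenyl member's backwards.

Putting the conductor-like model of toluene in place of the gas phase shifts the 3-methoxyphenyl member's reaction energy by +1.3 kcal/mol and the tert-butoxy member's by +2.4 kcal/mol; the difference was -2.1 kcal/mol and becomes -1.0 kcal/mol: a change of 1.1 kcal/mol.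

Within the class (66 counted pairs from 59 reactions), the median shift of a reaction energy is 2.4 kcal/mol in size, the median change of a difference 0.2 kcal/mol; eight in ten differences change by 0.5 kcal/mol or less; a lower member is named in the gas phase in 39 pairs; in the conductor-like model of toluene that member stays lower in 29, gives way in none, and the call is too close in 10; this pair was itself counted for the class.

Given a further pair from this class, take the difference as it stands in the gas phase and use that value in the conductor-like model of toluene: eight pairs out of ten stay within 0.5 kcal/mol; in 29 of the 39 ranked pairs the lower member stays the same; one reaction energy alone shifts by 2.4 kcal/mol in the median, at least double the 0.2 kcal/mol of a difference; the counts compare one setting with the other and give no verdict on the continuum model.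

Held against that rule, this pair's difference changes by 1.1 kcal/mol, outside the rule's 0.5 kcal/mol; and a ranking is possible in the gas phase (the tert-butoxy member lower) but not in the conductor-like model of toluene.

How often such an estimate holds was counted on some computed cases of the class; for further cases it may hold less often.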